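`C1CC1[N+:9](=[CH2:3])[O-:8].CCOC[C:5]#[CH:4]`

Can you walk me through what happens in this reaction of a nitrone with an alkyne?

Gladly, and we will take it one stretch at a time. Look at the ring of five atoms in which the bonds change, C3, N9, O8, C5 and C4, in the reaction as drawn: `C1CC1[N+:9](=[CH2:3])[O-:8].CCOC[C:5]#[CH:4]>>CCOC[C:5]1=[CH:4][CH2:3][N:9](C2CC2)[O:8]1`.

As drawn, from left to right, this step is a 1,3-dipolar cycloaddition of a nitrone to an alkyne.

Three of those ring atoms come from the left partner, `[CH2:3]=[N+:9]([O-:8])C1CC1`. C3 is a methylene carbon, joined by a double bond to N9. N9 carries the formal positive charge and also holds the cyclopropyl group, and O8, bonded to N9, carries the formal negative charge. The other two ring atoms come from `[CH:4]#[C:5]COCC`. C4 is the terminal carbon of the triple bond, with one hydrogen on it, and C5 is the inner carbon, which holds the ethoxymethyl group.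

Now read the right-hand side of the drawing. Two bonds form: C3-C4 joins the methylene carbon to the terminal alkyne carbon, and O8-C5 joins the oxygen to the inner alkyne carbon. C3-N9 drops to a single bond. C4-C5 is drawn as a triple bond on the left and as a double bond on the right. N9 and O8 are bonded to each other on both sides of the drawing, so the new ring holds C3, N9, O8, C5 and C4.

That is the drawing; the path comes next. The path has a single stage. For the numbers ahead, unless something else is named, an energy here is an electronic energy at B3LYP-D3(BJ)/def2-SVP in the gas phase and a barrier is counted from the complex of the two partners. Bond orders are Wiberg bond orders in the IAO basis.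

How far apart are C3 and C4, and O8 and C5, near the start of the stretch in which the bonds change? 3% into the stretch of the path in which the bonds change, the electronic energy at B3LYP-D3(BJ)/def2-SVP in the gas phase stands at 5.3 kcal/mol above the complex of the two partners; C3-C4 is 2.63 Å long (bond order 0.07), O8-C5 is 2.50 Å long (0.06).

Where does the transition state lie? 38% of the stretch of the path in which the bonds change lies before the transition state. Judged by how far the bond changes have come at the transition state, 31% on average (under 40% early, over 60% late), the transition state is early; the per cent of the stretch says where it lies on the way, which is another measure.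

At that saddle point, keep your eye on C3-C4 and O8-C5. 38% into the stretch of the path in which the bonds change, the electronic energy at B3LYP-D3(BJ)/def2-SVP in the gas phase stands at 12.9 kcal/mol above the complex of the two partners; C3-C4 is 2.12 Å long (bond order 0.38), O8-C5 is 2.19 Å long (0.27).

At 38% of that stretch the path is not yet at its end: the energy there lies 55.7 kcal/mol above the minimum at the product end of the path. The calculation gives a -42.8 kcal/mol reaction energy in electronic energy between the minima at the two ends of the path at B3LYP-D3(BJ)/def2-SVP in the gas phase.

How high is the barrier on this path? In the calculation the path has a barrier that comes to 12.9 kcal/mol in electronic energy above the complex of the two partners at B3LYP-D3(BJ)/def2-SVP in the gas phase. Beside it, the calculation places a barrier that comes to 16.5 kcal/mol in electronic energy above the complex of the two partners at ωB97M-V/def2-TZVP//B3LYP-D3(BJ)/def2-SVP in the gas phase.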